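`FC(F)(F)O[C@@H:3]1[CH:7]=[CH:5][CH2:4]1>>FC(F)(F)O/[CH:3]=[CH:7]/[CH:5]=[CH2:4]`

`c1ccc(C[C@H:3]2[CH:7]=[CH:5][CH2:4]2)cc1>>c1ccc(C/[CH:3]=[CH:7]/[CH:5]=[CH2:4])cc1`

Each of the two reactions drawn here, read from left to right, is an electrocyclic ring opening of a cyclobutene.

What stays the same in the trifluoromethoxy member and the benzyl member is the ring: each reactant is a cyclobutene, with four ring carbons and one double bond among them. Around that ring the labels run C3, C7, C5, C4 and back to C3. C7-C5 is the ring double bond, C4 is a methylene carbon, and C3 carries one hydrogen and the substituent. In both reactions C3-C4 breaks, and no bond forms between atoms that were apart. C3-C7 rises to a double bond, C5-C4 rises to a double bond, and C7-C5 drops to a single bond. The one group that is changed stands on C3, an end of the breaking bond. In the trifluoromethoxy member it is the trifluoromethoxy group, joined to C3 through its oxygen, which in turn bears a carbon with three fluorines. In the benzyl member it is the benzyl group, joined to C3 through a methylene carbon that bears a phenyl ring. Each product is an open-chain diene with the four former ring carbons in the row C3, C7, C5, C4, a methylene end at C4, and the changed group on C3, where the C3-C7 double bond is drawn trans.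

At 1.0 kcal/mol or less a gap counts as too close to call; a barrier means, for both members, the height above the reactant at its lowest located minimum; the energies at both levels rest on the geometries optimised at B3LYP-D3(BJ)/def2-SVP; the numbers compared are electronic energies in the gas phase.

For the trifluoromethoxy member the barrier at B3LYP-D3(BJ)/def2-SVP is 28.7 kcal/mol, for the benzyl member it is 33.4 kcal/mol; the trifluoromethoxy member's is the lower by 4.7 kcal/mol.

The barriers at B3LYP-D3(BJ)/def2-TZVP are 27.8 kcal/mol for the trifluoromethoxy member and 31.2 kcal/mol for the benzyl member: the trifluoromethoxy member has the lower one, by 3.4 kcal/mol.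

The change from B3LYP-D3(BJ)/def2-SVP to B3LYP-D3(BJ)/def2-TZVP moves the trifluoromethoxy member's barrier by -0.9 kcal/mol and the benzyl member's by -2.2 kcal/mol; the benzyl member's barrier less the trifluoromethoxy member's makes a gap of +4.7 kcal/mol before the change and of +3.4 kcal/mol after, a move of 1.3 kcal/mol.

Taking the counted pairs of the class together, 177 pairs of 120 reactions, barriers move by 2.2 kcal/mol in the median, gaps by 0.1 kcal/mol, each taken without its sign; in eight of ten pairs the gap moves by 0.4 kcal/mol at most; where the gap is called at B3LYP-D3(BJ)/def2-SVP, in 110 pairs, the order holds at B3LYP-D3(BJ)/def2-TZVP in 98, turns in none and is too close to call in 12; this pair is among those counted.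

When a further pair of the class is taken up, the gap at B3LYP-D3(BJ)/def2-TZVP is estimated as the gap at B3LYP-D3(BJ)/def2-SVP, plus or minus 0.4 kcal/mol in eight cases of ten; the barriers themselves move at least twice as far: 2.2 kcal/mol in the median against 0.1 kcal/mol; these numbers are on the change of level alone, not on how true either level is.

Here the gap moves by 1.3 kcal/mol and so lies beyond the 0.4 kcal/mol that eight of ten keep; the order of the two holds, with the trifluoromethoxy member the lower at B3LYP-D3(BJ)/def2-SVP as at B3LYP-D3(BJ)/def2-TZVP.

How often such an estimate holds was counted on some computed cases of the class; for further cases it may hold less often.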